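`C[Si](C)(C)Oc1ccc[n:6][c:4]1[N:1]=[N+:3]=[N-:9]>>C[Si](C)(C)Oc1ccc[n:6]2[c:4]1[n:1][n:3][n:9]2`

`C[Si](C)(C)Cc1ccc[n:6][c:4]1[N:1]=[N+:3]=[N-:9]>>C[Si](C)(C)Cc1ccc[n:6]2[c:4]1[n:1][n:3][n:9]2`

Each of the two reactions drawn here, read from left to right, is an azide-tetrazole ring closure. The single change between the two structures is the link from the trimethylsilyl unit to the ring: an oxygen atom in the trimethylsiloxy member, a methylene carbon in the (trimethylsilyl)methyl member. The rest of the two drawings is identical. Each reactant is a pyridine ring with the ring nitrogen N6 and an azide chain N1, N3, N9, attached through N1 to C4, the ring carbon bonded to N6. The changed group stands on the other ring neighbour of C4. It is next to C4, an atom whose bond to N1 changes, and it is attached neither to the azide chain nor to N6. In both members the terminal azide nitrogen N9 bonds to the ring nitrogen: N6-N9 forms. This is the one new bond as drawn, and no bond breaks. C4-N1 gains double-bond character. The closure joins C4, N1, N3, N9 and N6 in a five-membered ring. Each product is a bicycle, a tetrazole ring fused to the six-membered ring, with C4 and N6 as the shared atoms. The substituent stays on the six-membered ring, with its oxygen or methylene link intact. Which barrier is the lower is said only for gaps over 1.0 kcal/mol; both members' barriers are counted from the reactant at its lowest located minimum; the geometries come from the gas phase for both media; the numbers compared are electronic energies at B3LYP-D3(BJ)/def2-SVP. The trimethylsiloxy member comes to a barrier of 18.0 kcal/mol in the gas phase, the (trimethylsilyl)methyl member to one of 20.0 kcal/mol: the two lie 2.0 kcal/mol apart, and the trimethylsiloxy member has the lower barrier. For the trimethylsiloxy member the barrier in a conductor-like polarizable continuum model of acetonitrile is 18.5 kcal/mol, for the (trimethylsilyl)methyl member it is 19.6 kcal/mol: the trimethylsiloxy member has the lower barrier, by 1.1 kcal/mol. Between the gas phase and the conductor-like model of acetonitrile the two barriers move by +0.5 kcal/mol (the trimethylsiloxy member) and -0.4 kcal/mol (the (trimethylsilyl)methyl member); with its sign, as the (trimethylsilyl)methyl member's barrier less the trimethylsiloxy member's, the gap reads +2.0 kcal/mol and then +1.1 kcal/mol: a move of 0.9 kcal/mol. Over 442 counted pairs, made of 386 reactions of this class, a gap moves by 0.3 kcal/mol in the median where a barrier moves by 1.0 kcal/mol (sizes alone), and by 0.5 kcal/mol or less in eight pairs of ten; counted over the 85 pairs whose gap is called in the gas phase: the same order in the conductor-like model of acetonitrile in 62, the other order in none, too close to call in 23; this pair is among those counted. Where a further pair of the class comes in, the gap in the conductor-like model of acetonitrile is usually found within 0.5 kcal/mol of the gap in the gas phase; a barrier by itself moves by 1.0 kcal/mol in the median, at least twice as far as a gap (0.3 kcal/mol); these numbers are on the change of medium alone, not on how true the continuum model is. This pair's own move of the gap, 0.9 kcal/mol, lies beyond the 0.5 kcal/mol that covers eight cases of ten; the pair's order holds: the trimethylsiloxy member has the lower barrier in the gas phase and in the conductor-like model of acetonitrile.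

How often such an estimate holds was counted on some computed cases of the class; for further cases it may hold less often.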